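How high is the barrier of this step, and which number do I quote when several are on offer?

Let us begin with the drawing: `COC[C:2]1=[CH:7][C@@H:5]([Si:4](C)(C)C)[CH:1]=[CH:8]1>>COC[C:2]1=[CH:8][C@H:1]([Si:4](C)(C)C)[CH:5]=[CH:7]1`. The ring of the reactant has five carbon atoms. C5 is its one saturated ring carbon, and it bears the trimethylsilyl group and a hydrogen. Its neighbours C1 and C7 each bear one hydrogen. The methoxymethyl group sits on C2, which is joined to C5 through C7. On the right-hand side the trimethylsilyl group sits on C1, and C2 is joined to C1 through C8. So Si4-C5 breaks and Si4-C1 forms in the same step. C2-C7 and C1-C8 each drop to a single bond, and C5-C7 and C8-C2 each rise to a double bond. As drawn, from left to right, this step is a [1,5]-sigmatropic shift of a silyl group around a cyclopentadiene ring.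

Now take the structures alone, with no energy in hand yet. The forecaster reasoned that a polarizable silicon atom could bridge C5 and C1 with ease. The forecaster assumed that the methoxymethyl group would leave the barrier of the step unchanged. The forecaster inferred that reactant and product were enantiomers. It concluded that their electronic energies should be identical.

One saddle point can carry several numbers, all correct, and each needs its convention. The level is ωB97M-V/def2-TZVP//B3LYP-D3(BJ)/def2-SVP in the gas phase and the energies are given in electronic energy, unless something else is named; a barrier is counted from the reactant at its lowest located minimum. On this convention the saddle point stands at a barrier of 13.6 kcal/mol in electronic energy above the reactant at its lowest located minimum at ωB97M-V/def2-TZVP//B3LYP-D3(BJ)/def2-SVP in the gas phase. The blind forecast of 14.5 kcal/mol for the barrier in electronic energy above the reactant at its lowest located minimum at ωB97M-V/def2-TZVP//B3LYP-D3(BJ)/def2-SVP in the gas phase lies 0.9 kcal/mol over the calculated value and counts as a hit.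

That answers the first half of your question, so let us turn to the zero of the count. A second starting point gives a barrier of 13.6 kcal/mol in electronic energy above the minimum at the reactant end of the path at ωB97M-V/def2-TZVP//B3LYP-D3(BJ)/def2-SVP in the gas phase.

Next, keep the geometries and change the method. On the geometries optimised at B3LYP-D3(BJ)/def2-SVP, the saddle point's and those of the minima on both sides, the barrier in electronic energy above the reactant at its lowest located minimum in the gas phase comes to 15.0 kcal/mol at B3LYP-D3(BJ)/def2-SVP, 13.0 kcal/mol at M06-2X/6-311+G(d,p), 12.7 kcal/mol at PBE0-D3(BJ)/def2-SVP, 15.5 kcal/mol at ωB97X-D/6-311+G(d,p) and 13.6 kcal/mol at ωB97M-V/def2-TZVP. Each of these can be set against the level that produced the geometries. Going from B3LYP-D3(BJ)/def2-SVP to M06-2X/6-311+G(d,p)//B3LYP-D3(BJ)/def2-SVP, in electronic energy in the gas phase, lowers the barrier, counted from the reactant at its lowest located minimum, by 2.0 kcal/mol. Going from B3LYP-D3(BJ)/def2-SVP to PBE0-D3(BJ)/def2-SVP//B3LYP-D3(BJ)/def2-SVP, in electronic energy in the gas phase, lowers the barrier, counted from the reactant at its lowest located minimum, by 2.3 kcal/mol. Going from B3LYP-D3(BJ)/def2-SVP to ωB97X-D/6-311+G(d,p)//B3LYP-D3(BJ)/def2-SVP, in electronic energy in the gas phase, moves the barrier, counted from the reactant at its lowest located minimum, by 0.5 kcal/mol, which counts as about the same.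

Continuum solvent models come last. Going from the gas phase to a conductor-like polarizable continuum model of acetonitrile at B3LYP-D3(BJ)/def2-SVP, in electronic energy, moves the barrier, counted from the reactant at its lowest located minimum, by 0.1 kcal/mol, which counts as about the same, and going from the gas phase to the SMD (solvation model based on density) continuum model of acetonitrile at B3LYP-D3(BJ)/def2-SVP, in electronic energy, moves the barrier, counted from the reactant at its lowest located minimum, by 0.2 kcal/mol, which counts as about the same. Going from the gas phase to a conductor-like polarizable continuum model of toluene at B3LYP-D3(BJ)/def2-SVP, in electronic energy, moves the barrier, counted from the reactant at its lowest located minimum, by 0.0 kcal/mol, which counts as about the same, and going from the gas phase to the SMD (solvation model based on density) continuum model of toluene at B3LYP-D3(BJ)/def2-SVP, in electronic energy, moves the barrier, counted from the reactant at its lowest located minimum, by 0.1 kcal/mol, which counts as about the same.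

That leaves the place where the step leads. The step shows a reaction energy in electronic energy between the minima at the two ends of the path at B3LYP-D3(BJ)/def2-SVP in the gas phase that comes to -0.6 kcal/mol. The path ends with a reaction energy in electronic energy between the minima at the two ends of the path at ωB97M-V/def2-TZVP//B3LYP-D3(BJ)/def2-SVP in the gas phase that comes to -0.9 kcal/mol. The comparison brings a reaction energy in electronic energy between the separate, relaxed molecules of the two sides at ωB97M-V/def2-TZVP//B3LYP-D3(BJ)/def2-SVP in the gas phase that comes to -0.8 kcal/mol. The blind forecast of 0.0 kcal/mol for the reaction energy in electronic energy between the separate, relaxed molecules of the two sides at ωB97M-V/def2-TZVP//B3LYP-D3(BJ)/def2-SVP in the gas phase lies 0.8 kcal/mol over the calculated value and counts as a hit.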